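All four paths start from the same two molecules, the diene `C/[CH:4]=[CH:3]\[CH:6]=[CH2:7]` and the nitroalkene `C/[CH:8]=[CH:2]/[N+](=O)[O-]`. In the diene, C4 bears a methyl group and C7 is the unsubstituted methylene end. In the nitroalkene, C2 bears the nitro group and C8 a methyl group. Each path closes a cyclohexene ring, and in each the reacting atoms form a ring of six atoms at the transition state. In all of them C6-C3 rises to a double bond, and C7-C6 and C3-C4 each drop to a single bond, as does the double bond of the nitroalkene.

Where is the fork? It lies in which end of the diene meets which end of the nitroalkene. On the two ortho paths C7-C8 forms and C4-C2 forms, which puts the nitro-bearing carbon next to the methyl-bearing C4 in the product. On the two meta paths C7-C2 forms and C4-C8 forms. Each of these pairings comes in an endo and an exo shape, and the products differ accordingly, for example `C[C@@H]1C=CC[C@H](C)[C@H]1[N+](=O)[O-]` from the endo ortho path and `C[C@H]1C=CC[C@H](C)[C@H]1[N+](=O)[O-]` from the exo ortho path.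

Three things are open. How evenly do the two new bonds close in each transition state? How high is each barrier? And what goes along with the barrier among the four?

Take the geometry of the ortho pair. The optimised saddle point has C7-C8 at 2.14 Å and C4-C2 at 2.40 Å at the transition state of the endo ortho path. Its exo counterpart shows C7-C8 at 2.01 Å and C4-C2 at 2.61 Å at the transition state of the exo ortho path.

Now the meta pair. In the calculation, C4-C8 at the transition state of the exo meta path, 2.19 Å, is shorter than C7-C2, 2.33 Å. Likewise, C4-C8 at the transition state of the endo meta path, 2.16 Å, is shorter than C7-C2, 2.36 Å.

How far have the bonds come? A convention is needed for this: bond orders are Wiberg bond orders in the IAO basis and charges are IAO charges, at B3LYP-D3(BJ)/def2-SVP. With it, at the transition state of the exo ortho path, C4-C2 is less advanced than C7-C8. On the position along the path, the transition state is early in all four paths.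

How high are the barriers? The convention for the energies comes in here: unless something else is named, an energy here is an electronic energy at ωB97M-V/def2-TZVP on geometries from B3LYP-D3(BJ)/def2-SVP in the gas phase, and a barrier is counted from the separated molecules. The calculation gives a 22.9 kcal/mol barrier in electronic energy above the separated molecules at ωB97M-V/def2-TZVP//B3LYP-D3(BJ)/def2-SVP in the gas phase on the endo ortho path. Next comes a 23.7 kcal/mol barrier in electronic energy above the separated molecules at ωB97M-V/def2-TZVP//B3LYP-D3(BJ)/def2-SVP in the gas phase on the exo meta path. The third member has a 24.1 kcal/mol barrier in electronic energy above the separated molecules at ωB97M-V/def2-TZVP//B3LYP-D3(BJ)/def2-SVP in the gas phase on the endo meta path. The fourth comes to a 22.4 kcal/mol barrier in electronic energy above the separated molecules at ωB97M-V/def2-TZVP//B3LYP-D3(BJ)/def2-SVP in the gas phase on the exo ortho path. Across the four, the computed values span a range of 1.7 kcal/mol between the lowest and the highest value of the barrier in electronic energy above the separated molecules at ωB97M-V/def2-TZVP//B3LYP-D3(BJ)/def2-SVP in the gas phase in the series.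

What is the verdict for the two ortho paths? For this pair, the barrier in electronic energy above the separated molecules at ωB97M-V/def2-TZVP//B3LYP-D3(BJ)/def2-SVP in the gas phase of the exo ortho path and that of the endo ortho path lie 0.5 kcal/mol apart, which counts as about the same. On that basis, the exo ortho path and the endo ortho path lie too close to name a winner.

How do the meta paths stand against the exo ortho path? For the exo pair, going from the exo meta path to the exo ortho path lowers the barrier in electronic energy above the separated molecules at ωB97M-V/def2-TZVP//B3LYP-D3(BJ)/def2-SVP in the gas phase by 1.3 kcal/mol, from 23.7 kcal/mol to 22.4 kcal/mol. For the other, going from the endo meta path to the exo ortho path lowers the barrier in electronic energy above the separated molecules at ωB97M-V/def2-TZVP//B3LYP-D3(BJ)/def2-SVP in the gas phase by 1.7 kcal/mol, from 24.1 kcal/mol to 22.4 kcal/mol.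

What about the products? The computed reaction energies come out as follows, in rising order of the reaction energy in electronic energy between the separate, relaxed molecules of the two sides at ωB97M-V/def2-TZVP//B3LYP-D3(BJ)/def2-SVP in the gas phase: the endo ortho path, -49.6 kcal/mol; the exo meta path, -48.3 kcal/mol, and the endo meta path, -47.7 kcal/mol, and the exo ortho path, -47.7 kcal/mol, about the same.

The last quantity is the charge on the methyl-bearing diene terminus. The four saddle points carry -0.08 e on C4 at the transition state of the endo ortho path, -0.10 e on C4 at the transition state of the exo meta path and -0.11 e on C4 at the transition state of the endo meta path. The exo ortho saddle point has -0.06 e on C4 at the transition state of the exo ortho path. Does the charge on C4 go along with the barrier here?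

Among the four paths, in every pair that differs in both, the lower barrier in electronic energy above the separated molecules at ωB97M-V/def2-TZVP//B3LYP-D3(BJ)/def2-SVP in the gas phase goes with the less negative charge on C4 at the transition state.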